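`C=[C:7]([C:5](C)=O)[CH:9](C)[OH:8]`

Notes to self on a chain of two computed steps, written so that I can redo the reasoning from the drawings alone.

In step 1 C5-O8 forms and C5-C7 and C9-O8 break. What that leaves behind is two molecules where there was one. The starting molecule is `C=C(C(C)=O)C(C)O`, with labels `C=[C:7]([C:5](C)=[O:1])[CH:9](C)[OH:8]`. Read the drawing around C7. C7 holds a terminal methylene group by a double bond, the acetyl carbon C5 and the carbinol carbon C9. C5 has a methyl group and the carbonyl oxygen O1. C9 has a methyl group, one hydrogen and the hydroxyl oxygen O8. In the reactant four of these atoms are bonded in a row, C5 to C7 to C9 to O8. Bonding C5 to O8 closes that row, and the reacting atoms form a ring of four atoms at the saddle point.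

The products are `C=C=CC` and `CC(=O)O`, with labels `C=[C:7]=[CH:9]C` and `C[C:5](=[O:1])[OH:8]`. In acetic acid C5 has its methyl group and O1, and O8 is now its hydroxyl oxygen. In the hydrocarbon C7 has two double bonds, one to the methylene group and one to C9: an allene with a methyl group on C9. C9-C7 rises to a double bond between the two drawings. As a check on the atoms, the two products hold everything that the starting molecule held.

How high is the saddle point of this step? A barrier counts from the side before its step, each molecule optimised on its own, and stands, like every energy here, at B3LYP-D3/TZVP in the gas phase; all are electronic energies, without zero-point or thermal corrections. Bond orders and charges are ours, at B3LYP-D3(BJ)/def2-SVP on the RGD1 data set's geometries; the energies, at B3LYP-D3/TZVP, are the set's own; it tied each saddle point to its reaction by a trained classifier and reports no path followed from any of them at a DFT level. The calculation finds a barrier of 68.4 kcal/mol for step 1. The two products come with a reaction energy of 19.9 kcal/mol for step 1.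

How far has each bond come at that saddle point? A note on terms: bond orders are Wiberg bond orders in the IAO basis and charges are IAO charges, at B3LYP-D3(BJ)/def2-SVP on the data set's geometries. The optimised structure has C5-O8 at 1.60 Å and C5-C7 at 1.76 Å and C9-O8 at 2.11 Å at the saddle point of step 1. The forming bond shows a bond order of 0.66 for C5-O8. The two breaking bonds show a bond order of 0.58 for C5-C7 and a bond order of 0.26 for C9-O8. The carbon-carbon bond that is drawn double in the allene has a bond order of 1.27 for C9-C7.

Our convention, and no finding, settles which of several like atoms carries a label into the next step; apart from that an atom keeps its label through the whole chain.

Now the second step, whose reactants are the two molecules `C=[C:7]=[CH:9]C` and `C[C:5](=[O:1])[OH:8]`. In step 2 C5-C7 and O1-C9 form. Two double bonds are involved in the drawings: C9-C7 of the allene drops to a single bond, and C5-O1 of the acid drops to a single bond. The methylene double bond of the allene is untouched in the drawings.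

That gives `C=C1C(C)OC1(C)O`, with labels `C=[C:7]1[C:5](C)([OH:8])[O:1][CH:9]1C`. It is one molecule with a four-membered ring that holds one oxygen. The ring atoms are C7, C5, O1 and C9. C7 has its methylene group outside the ring, by a double bond. C5 has four single bonds: to its methyl group, to O8, to O1 and to C7. C9 bears a methyl group and a hydrogen. By its label, O8 is the hydroxyl oxygen on C5 on both sides of this step and is a bystander; the oxygen that bonds to C9 is O1. Here too the reacting atoms form a ring of four atoms at the saddle point, this time C5, C7, C9 and O1.

How high is this one? The computed result is a barrier of 54.4 kcal/mol for step 2. Set beside it are a reverse barrier of 54.4 kcal/mol for step 2 and a reaction energy of 0.0 kcal/mol for step 2.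

Which of the two new bonds has come further at the saddle point? The structure there shows C5-C7 at 1.86 Å and O1-C9 at 2.16 Å at the saddle point of step 2. The two forming bonds have a bond order of 0.48 for C5-C7 and a bond order of 0.26 for O1-C9. The allene bond and the carbonyl bond have a bond order of 1.27 for C9-C7 and a bond order of 1.24 for C5-O1.

From the first structure to the last, by the labels: C5-O8 and O1-C9 are there at the end and were not at the start; C9-O8 was there at the start and is not at the end; C5-C7 breaks and forms again on the way.

Questions I leave open: what lies between the three still pictures of each step, and is each saddle point tied to the sides drawn for it?

The numbers do not say that a molecule would take this road: the data set holds each step as an entry of its own, and the joining is ours: one entry's product side is the next entry's reactant side, and its energies in the two entries agree within 0.05 kcal/mol. On the joined scale I note the saddle point of step 1 lying 68.4 kcal/mol above the starting molecule. Next to it stands the products of step 1 lying 19.9 kcal/mol above the starting molecule.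

The opening group of statements is about the barriers set against the chain as a whole and about the level of its last structure. The largest barrier is step 1's, 68.4 kcal/mol; the largest rise, 74.3 kcal/mol, runs from the starting molecule to step 2's saddle point: judged by electronic energy, no step of this chain is called the slowest. The end of this chain lies 19.9 kcal/mol above the starting molecule. For the bookkeeping: the products of step 1 lie 19.9 kcal/mol above the starting molecule; step 2's barrier is 54.4 kcal/mol; so its saddle point lies 74.3 kcal/mol above the starting molecule.

The other group is about the top of this road and about the two directions available to the pair of molecules in the middle. The largest rise of this chain, 74.3 kcal/mol, runs from the starting molecule to the saddle point of step 2. The saddle point of step 2, 74.3 kcal/mol above the starting molecule, is the highest point of this chain. For the allene and the acid: the way on from the products of step 1, 54.4 kcal/mol to get over step 2's saddle point, is higher than the way back, 48.5 kcal/mol to get over step 1's.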